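The 1,3-dioxolan-2-yl member: `[CH3:1][OH:6].C/[N:7]=[CH:9]/CC1OCCO1>>[CH2:1]=[O:6].C[NH:7][CH2:9]CC1OCCO1`. The tert-butyl member: `[CH3:1][OH:6].CC(C)(C)C/[CH:9]=[N:7]/C>>[CH2:1]=[O:6].CC(C)(C)C[CH2:9][NH:7]C`.

The pair shown is made of two reactions of a single class: from left to right as drawn, an uncatalysed transfer of two hydrogens from an alcohol to an imine each time.

The single change between the two structures is one group: the 1,3-dioxolan-2-yl member carries a five-membered ring with two oxygen atoms, joined through the ring carbon between those oxygens, and the tert-butyl member carries a tert-butyl group, joined through its quaternary carbon. On the left-hand side of each reaction stand methanol, with C1 and O6, and an imine, with a double bond between C9 and N7. On the right-hand side stand formaldehyde and a secondary amine. In both reactions the right-hand side has the H1-C9 and H6-N7 bonds, and the H1-C1 and O6-H6 bonds of the left-hand side are gone. C1-O6 rises to a double bond, and C9-N7 drops to a single bond. The changed group stands on none of the atoms whose bonds change and next to none of them: on each side of each reaction, a methylene carbon lies between the group and C9.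

The four numbers rest on the structures optimised at B3LYP-D3(BJ)/def2-SVP; a reaction energy is, for both members, the difference between the separate, relaxed molecules of the two sides, left-hand side subtracted from right-hand side; what is compared throughout is the electronic reaction energy in the gas phase; lower means further towards the negative; at 1.0 kcal/mol or less apart, two reaction energies are too close to call.

At B3LYP-D3(BJ)/def2-SVP the 1,3-dioxolan-2-yl member shows a reaction energy of -1.4 kcal/mol, the tert-butyl member one of 0.0 kcal/mol: a difference of 1.4 kcal/mol, and the 1,3-dioxolan-2-yl member lies lower.

At ωB97M-V/def2-TZVP, 0.7 kcal/mol is computed as the reaction energy of the 1,3-dioxolan-2-yl member, 2.5 kcal/mol as that of the tert-butyl member: the 1,3-dioxolan-2-yl member is lower in reaction energy by 1.8 kcal/mol.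

The tert-butyl member's reaction energy less the 1,3-dioxolan-2-yl member's equals the energy of an exchange on paper, in which the tert-butyl member's reaction runs forwards and the 1,3-dioxolan-2-yl member's backwards.

From B3LYP-D3(BJ)/def2-SVP to ωB97M-V/def2-TZVP, +2.1 kcal/mol is the shift of the 1,3-dioxolan-2-yl member's reaction energy and +2.5 kcal/mol that of the tert-butyl member's; the difference between the two changes by 0.4 kcal/mol, from +1.4 kcal/mol to +1.8 kcal/mol.

For this class the count runs over 166 pairs, which draw on 154 reactions: signs aside, the median is 1.7 kcal/mol for a reaction energy's shift and 0.7 kcal/mol for a difference's change, and 1.3 kcal/mol bounds the change in eight pairs out of ten; ranking is possible at B3LYP-D3(BJ)/def2-SVP for 111 pairs: at ωB97M-V/def2-TZVP the ranking comes out the same in 106, opposite in none, too close to call in 5; that count includes this pair.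

In the case of one more pair from this class, the difference at B3LYP-D3(BJ)/def2-SVP is kept as the estimate at ωB97M-V/def2-TZVP, with 1.3 kcal/mol either way covering eight cases out of ten; in 106 of the 111 ranked pairs the lower member stays the same; single reaction energies are shifted at least twice as much, 1.7 kcal/mol against 0.7 kcal/mol in the median; agreement between the two settings is counted; the accuracy of either level is a separate matter.

The rule, applied to this pair, misses by 0.4 kcal/mol, within the 1.3 kcal/mol allowed; and the 1,3-dioxolan-2-yl member keeps the lower reaction energy from B3LYP-D3(BJ)/def2-SVP to ωB97M-V/def2-TZVP.

How often such an estimate holds was counted on some computed cases of the class; for further cases it may hold less often.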